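In `C[C:8]#[N+:9][O-:3]` a methyl group sits on C8, which is triply bonded to the positively charged N9, and N9 bears the negatively charged O3. In `O=C1C=C(Cl)C(=O)[CH:5]=[CH:6]1` the ring has six atoms and two carbonyl groups. C5 and C6 are the two hydrogen-bearing carbons of one ring double bond, each next to a carbonyl carbon; the carbonyl carbon beside C5 is also joined to the chlorine-bearing carbon of the other ring double bond. The product `C[C:8]1=[N:9][O:3][C@H:6]2C(=O)C=C(Cl)C(=O)[C@@H:5]12` has a new ring fused onto the old one. Two bonds form, C8-C5 and O3-C6. C8-N9 drops to a double bond and C5-C6 drops to a single bond. At the saddle point the reacting atoms form a ring of five atoms.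

How high is the barrier of this step, and how does its value depend on the kind of energy quoted and on the level applied to the same geometries? A convention comes before any value: unless something else is named, an energy here is an electronic energy at ωB97M-V/def2-TZVP on geometries from B3LYP-D3(BJ)/def2-SVP in the gas phase, and a barrier is counted from the separated molecules. In that convention the calculation gives a barrier of 7.7 kcal/mol in electronic energy above the separated molecules at ωB97M-V/def2-TZVP//B3LYP-D3(BJ)/def2-SVP in the gas phase.

The kind of energy is varied next. With zero-point energy included, the computed value is a barrier of 8.6 kcal/mol in electronic energy with zero-point energy above the separated molecules at ωB97M-V/def2-TZVP//B3LYP-D3(BJ)/def2-SVP in the gas phase. The thermal terms then lead to a barrier of 7.9 kcal/mol in enthalpy above the separated molecules at ωB97M-V/def2-TZVP//B3LYP-D3(BJ)/def2-SVP in the gas phase. The free energy of activation is the difference in free energy between the saddle point and the chosen starting point, with thermal and entropic terms from the vibrational, rotational and translational motion at a stated temperature and standard state. For this quantity the result is a barrier of 20.6 kcal/mol in free energy (harmonic, 1 atm) above the separated molecules at ωB97M-V/def2-TZVP//B3LYP-D3(BJ)/def2-SVP in the gas phase. As computed, going from electronic energy to free energy (harmonic, 1 atm) at B3LYP-D3(BJ)/def2-SVP in the gas phase raises the barrier, counted from the separated molecules, by 13.0 kcal/mol. What does another treatment of the low modes give? The calculation then arrives at a barrier of 21.2 kcal/mol in free energy (low modes after Grimme, 1 atm) above the separated molecules at ωB97M-V/def2-TZVP//B3LYP-D3(BJ)/def2-SVP in the gas phase.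

What do other levels give for the same geometries? In the calculations, on the geometries optimised at B3LYP-D3(BJ)/def2-SVP, the saddle point's and those of the minima on both sides, the barrier in electronic energy above the separated molecules in the gas phase comes to 3.1 kcal/mol at B3LYP-D3(BJ)/def2-SVP, 6.4 kcal/mol at B3LYP-D3(BJ)/def2-TZVP, 2.6 kcal/mol at PBE0-D3(BJ)/def2-SVP, 5.4 kcal/mol at PBE0-D3(BJ)/def2-TZVP and 7.7 kcal/mol at ωB97M-V/def2-TZVP. Measured against the level of the geometry, in electronic energy in the gas phase, the change from B3LYP-D3(BJ)/def2-SVP to B3LYP-D3(BJ)/def2-TZVP//B3LYP-D3(BJ)/def2-SVP raises the barrier, counted from the separated molecules, by 3.3 kcal/mol. With the other functional, in electronic energy in the gas phase, the change from B3LYP-D3(BJ)/def2-SVP to PBE0-D3(BJ)/def2-SVP//B3LYP-D3(BJ)/def2-SVP moves the barrier, counted from the separated molecules, by 0.5 kcal/mol, which counts as about the same, and in electronic energy in the gas phase, the change from B3LYP-D3(BJ)/def2-SVP to PBE0-D3(BJ)/def2-TZVP//B3LYP-D3(BJ)/def2-SVP raises the barrier, counted from the separated molecules, by 2.3 kcal/mol.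

One choice remains, the standard state. With the low modes treated after Grimme, the computed value is a barrier of 19.3 kcal/mol in free energy (low modes after Grimme, 1 M) above the separated molecules at ωB97M-V/def2-TZVP//B3LYP-D3(BJ)/def2-SVP in the gas phase. The harmonic treatment yields a barrier of 18.7 kcal/mol in free energy (harmonic, 1 M) above the separated molecules at ωB97M-V/def2-TZVP//B3LYP-D3(BJ)/def2-SVP in the gas phase.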